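At the reactant end of the path stand two molecules, and the step as drawn is `C/[N:9]=[N+:5](\C)[N-:1]C(=O)C(F)F.Br[C:2]#[CH:6]>>C[N:9]1[N:5](C)[N:1](C(=O)C(F)F)[C:2](Br)=[CH:6]1`. As drawn, from left to right, this step is a 1,3-dipolar cycloaddition of an azimine to an alkyne.

The azimine is a chain of three nitrogens. N9 carries a methyl group and is drawn with a double bond to N5, which carries the second methyl group and the formal positive charge. N5 is joined by a single bond to N1, which holds the formal negative charge and the difluoroacetyl group. In the alkyne, C2 bears the bromine, C6 bears the hydrogen, and a triple bond joins the two. Reading across the arrow, two bonds form: N9-C6 closes at one end of the nitrogen chain, and N1-C2 closes at the other. The drawn product is a ring of five atoms, N9, N5, N1, C2 and C6, with no formal charges. In that ring N9-N5 drops to a single bond, C6-C2 is drawn as a double bond, and N5-N1 is drawn single on both sides. The methyl groups stay on N9 and N5, and the difluoroacetyl group stays on N1.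

To follow the two new bonds along the path, two conventions are needed. What follows is electronic energy at B3LYP-D3(BJ)/def2-SVP in the gas phase wherever nothing else is named, with each barrier counted from the complex of the two partners. By bond order is meant the Wiberg bond order in the IAO basis. How long are N9-C6 and N1-C2 at the opening of the stretch in which the bonds change? 1% into the stretch of the path in which the bonds change, the electronic energy at B3LYP-D3(BJ)/def2-SVP in the gas phase stands at 5.6 kcal/mol above the complex of the two partners; N9-C6 is 2.49 Å long (bond order 0.07), N1-C2 is 2.68 Å long (0.05).

Where along that stretch does the transition state lie? The transition state lies at 37% of the stretch of the path in which the bonds change. What do N9-C6 and N1-C2 measure at the transition state? 37% into the stretch of the path in which the bonds change, the electronic energy at B3LYP-D3(BJ)/def2-SVP in the gas phase stands at 12.0 kcal/mol above the complex of the two partners; N9-C6 is 2.10 Å long (bond order 0.35), N1-C2 is 2.27 Å long (0.25).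

How high is the barrier? The calculation finds a barrier in electronic energy above the complex of the two partners at B3LYP-D3(BJ)/def2-SVP in the gas phase that comes to 12.0 kcal/mol. Right beside it stands a barrier in electronic energy above the complex of the two partners at ωB97M-V/def2-TZVP//B3LYP-D3(BJ)/def2-SVP in the gas phase that comes to 16.1 kcal/mol.

How far have the forming bonds come at the transition state, judged by bond order? The two forming bonds have made 27% of their change in bond order at the transition state, on average: by that measure (under 40% early, over 60% late) it is early; where it lies on the way, in per cent of the stretch, is another measure. Along the path the bonds change in one stage.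

What do N9-C6 and N1-C2 measure at a point beyond the transition state? 73% into the stretch of the path in which the bonds change, the electronic energy at B3LYP-D3(BJ)/def2-SVP in the gas phase stands at 9.0 kcal/mol below the complex of the two partners; N9-C6 is 1.67 Å long (bond order 0.87), N1-C2 is 1.87 Å long (0.67). The point at 73% of that stretch is not the path's end: its energy stands 46.4 kcal/mol above the minimum at the product end of the path. The step as a whole comes with a reaction energy in electronic energy between the minima at the two ends of the path at B3LYP-D3(BJ)/def2-SVP in the gas phase that comes to -55.4 kcal/mol.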